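`C/[CH:3]=[C:4](/N)C[C:2](O)=[O:8]`

Question: with C2-C4 and C3-O8 to be made and C4-C3 and C2-O8 to go from double to single bonds in `C/[CH:3]=[C:4](/N)C[C:2](O)=[O:8]>>C[C@H:3]1[O:8][C@@:2]2(O)C[C@:4]21N`, what is the barrier in each of two kinds of calculation, and where does this step stand among its like? A carbon-carbon bond forms, a carbon-oxygen bond forms, a carbon-carbon double bond becomes a single bond and a carbon-oxygen double bond becomes a single bond: this pattern the step shares with the other members of its class, steps that start from one molecule, all from a public data set, all recomputed alike. The sorting looks at the changing bonds and at which of them share an atom, at nothing beyond in the molecule; the members hold up to 9 non-hydrogen atoms.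

The reactant is one open-chain molecule, an unsaturated carboxylic acid with five carbons in its chain. C3 carries a methyl group and a hydrogen and is double-bonded to C4. C4 carries an amino group and a methylene group, and that methylene group links it to C2. C2 is the carbon of the acid group, with a hydroxyl group and the doubly bonded O8. At the saddle point the reacting atoms C2, C4, C3 and O8 form a ring of four atoms.

The product is bicyclic. The new C2-C4 bond closes a three-membered ring with the methylene carbon, the new C3-O8 bond closes a four-membered ring of C3, O8, C2 and C4, and the two rings share C2-C4. C2 now bears the hydroxyl group and O8 as single-bonded neighbours, C4 keeps its amino group on a ring-fusion carbon, and C3 bears the methyl group, a hydrogen and O8.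

Counted from the minimum at the reactant end of the path: electronic energies, gas phase, geometries from B3LYP-D3(BJ)/def2-SVP throughout. -0.7 kcal/mol: by so much this step's barrier moves from B3LYP-D3(BJ)/def2-SVP, 83.4 kcal/mol, to ωB97M-V/def2-TZVP, 82.7 kcal/mol. That move has a median of -2.7 kcal/mol in its class (118 steps computed alike) and runs from -4.7 kcal/mol to -1.2 kcal/mol in eight of ten: this step lies over the upper end of that span. The barrier at ωB97M-V/def2-TZVP of a next step computed alike is estimated by its barrier at B3LYP-D3(BJ)/def2-SVP with the class's median added, give or take 2.0 kcal/mol: eight of ten or more of the counted steps lay inside. For this step the sum of 83.4 kcal/mol and the median is 80.7 kcal/mol; the barrier at ωB97M-V/def2-TZVP is 82.7 kcal/mol, 2.0 kcal/mol away, within the allowance; without the median the distance is 0.7 kcal/mol; here the barrier at B3LYP-D3(BJ)/def2-SVP taken as it is lies nearer than the sum; the allowance is the longer of the span's two sides from the median, so a step beyond the end nearer the median can still lie within the allowance. This step is itself among the 118 steps counted.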